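What can be read off the drawings before any energy is asked for? The diene `[CH2:9]=[CH:1][C:5](=[CH2:6])C(F)(F)F` carries a trifluoromethyl group on C5, next to the methylene end C6, while C1 and the other methylene end C9 bear only hydrogen. In the alkene `C/[CH:4]=[CH:2]/[N+](=O)[O-]` the nitro group sits on C2 and a methyl group on C4. Two bonds form, C9-C4 and C6-C2. The product `C[C@@H]1CC=C(C(F)(F)F)C[C@H]1[N+](=O)[O-]` is a six-membered carbocycle. At the transition state the reacting atoms form a ring of six atoms, in the endo shape.

How high should the climb be? The forecaster reasoned that the trifluoromethyl group pulls electrons out of the diene and that the nitro group does the same to the alkene. It reasoned that two such partners are poorly paired, so the barrier should be raised. It expected the methyl group on the alkene to add to the climb. For the reaction energy the forecaster argued that two pi bonds are traded for two sigma bonds, so the step should release energy, and the substituents were thought to alter this only slightly.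

Which number is meant by the barrier? A convention is needed: unless something else is named, an energy here is an electronic energy at ωB97M-V/def2-TZVP on geometries from B3LYP-D3(BJ)/def2-SVP in the gas phase, and a barrier is counted from the separated molecules. Under it the saddle point stands as a 17.4 kcal/mol barrier in electronic energy above the separated molecules at ωB97M-V/def2-TZVP//B3LYP-D3(BJ)/def2-SVP in the gas phase. On the height of the climb, the blind forecast of 24.5 kcal/mol for the barrier in electronic energy above the separated molecules at ωB97M-V/def2-TZVP//B3LYP-D3(BJ)/def2-SVP in the gas phase lies 7.1 kcal/mol over the calculated value. The other side of the step comes out as a reaction energy of -51.6 kcal/mol in electronic energy between the separate, relaxed molecules of the two sides at ωB97M-V/def2-TZVP//B3LYP-D3(BJ)/def2-SVP in the gas phase. The blind forecast of -37.0 kcal/mol for the reaction energy in electronic energy between the separate, relaxed molecules of the two sides at ωB97M-V/def2-TZVP//B3LYP-D3(BJ)/def2-SVP in the gas phase lies 14.6 kcal/mol over the calculated value.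

What has to be known next is the kind of energy. Zero-point energy is the vibrational energy that a molecule keeps even in its lowest state. Once it is included, going from electronic energy to electronic energy with zero-point energy at B3LYP-D3(BJ)/def2-SVP in the gas phase raises the barrier, counted from the separated molecules, by 1.8 kcal/mol. For the enthalpy, going from electronic energy to enthalpy at B3LYP-D3(BJ)/def2-SVP in the gas phase moves the barrier, counted from the separated molecules, by 0.9 kcal/mol, which counts as about the same. With the harmonic free energy, going from electronic energy to free energy (harmonic, 1 atm) at B3LYP-D3(BJ)/def2-SVP in the gas phase raises the barrier, counted from the separated molecules, by 15.5 kcal/mol. How are the low modes treated? With Grimme's handling the calculation arrives at a 33.5 kcal/mol barrier in free energy (low modes after Grimme, 1 atm) above the separated molecules at ωB97M-V/def2-TZVP//B3LYP-D3(BJ)/def2-SVP in the gas phase. And the standard state? Changing it leaves a 31.6 kcal/mol barrier in free energy (low modes after Grimme, 1 M) above the separated molecules at ωB97M-V/def2-TZVP//B3LYP-D3(BJ)/def2-SVP in the gas phase.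

From where is the count begun? The two partners can also form a complex, and from that zero the same saddle point is a 20.0 kcal/mol barrier in electronic energy above the complex of the two partners at ωB97M-V/def2-TZVP//B3LYP-D3(BJ)/def2-SVP in the gas phase. In free energy from this zero one finds a 23.6 kcal/mol barrier in free energy (low modes after Grimme, 1 atm) above the complex of the two partners at ωB97M-V/def2-TZVP//B3LYP-D3(BJ)/def2-SVP in the gas phase. How far apart do the two zeros lie on the geometry level itself? There, counted from the complex of the two partners the barrier in electronic energy at B3LYP-D3(BJ)/def2-SVP in the gas phase is 4.0 kcal/mol higher than counted from the separated molecules. Keep basis-set superposition in mind: with a double-zeta basis, partners that sit close use each other's basis functions, so the complex and the saddle point both come out a few kcal/mol too low relative to the separated molecules.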